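The bromo member: `O=[C:9]=[CH:3]Br.COc1ccccc1[CH:8]=[O:1]>>COc1ccccc1[C@@H:8]1[C@@H:3](Br)[C:9](=O)[O:1]1`. The fluoro member: `O=[C:9]=[CH:3]F.COc1ccccc1[CH:8]=[O:1]>>COc1ccccc1[C@H:8]1[C@H:3](F)[C:9](=O)[O:1]1`.

The two reactions shown share their class: either one, taken from left to right as drawn, is a [2+2] cycloaddition of a ketene with a carbonyl compound to a beta-lactone.

Single change between the two: the halogen on C3, bromine in the bromo member, fluorine in the fluoro member. Left-hand side of the bromo member: bromoketene plus a benzaldehyde with a methoxy group ortho to the aldehyde carbon C8. Left-hand side of the fluoro member: fluoroketene plus that same aldehyde. In each ketene, C3 is double-bonded to C9, and C9 carries the ketene's oxygen. In the aldehyde, C8 is double-bonded to O1. Right-hand side of each member: one molecule, a beta-lactone. Its ring has four atoms, three carbons and one oxygen. In that ring C8 carries the methoxy-bearing benzene ring, C3 the halogen, and C9 the carbonyl oxygen. Bond changes, the same for both members: C3-C8 is a new bond and C9-O1 is a new bond, and these two close the ring. C3-C9 drops to a single bond, and C8-O1 drops to a single bond. Now the changed group. On the left-hand side the halogen sits directly on C3, a ketene carbon whose bonds change. On the right-hand side it is still on C3, now a ring atom bonded to both C8 and C9.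

Neither kind of energy has structures of its own: structures and harmonic frequencies are those of B3LYP-D3(BJ)/def2-SVP; lower means more negative or less positive, and a lower member is named only where the two differ by more than 1.0 kcal/mol; the level B3LYP-D3(BJ)/def2-SVP and the gas phase are common to the four reaction energies; right-hand side less left-hand side, taken between the separate, relaxed molecules of the two sides: that is either member's reaction energy; free energy is meant at 298.15 K, with each molecule as an ideal gas at 1 atm; both reactions join two molecules into one; the entropy lost with the free motion of two molecules enters only the free energy, with a plus sign.

The reaction energies in electronic energy are -33.6 kcal/mol (the bromo member) and -41.5 kcal/mol (the fluoro member): a difference of 7.9 kcal/mol, and the fluoro member lies lower.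

In free energy the bromo member shows a reaction energy of -16.6 kcal/mol, the fluoro member one of -24.4 kcal/mol; the difference comes to 7.8 kcal/mol, and the lower value belongs to the fluoro member.

The difference, the fluoro member's reaction energy less the bromo member's, is what a formal exchange would cost or give: the fluoro member's reaction forwards together with the bromo member's backwards.

The step from electronic energy to free energy changes the reaction energy of the bromo member by +17.0 kcal/mol and that of the fluoro member by +17.1 kcal/mol; with its sign, the difference is -7.9 kcal/mol before and -7.8 kcal/mol after the change, 0.1 kcal/mol apart.

For this class the count runs over 461 pairs, which draw on 357 reactions: one reaction energy shifts by 18.1 kcal/mol and a pair's difference by 0.3 kcal/mol (median sizes); in eight pairs out of ten the difference changes by 0.7 kcal/mol at most; a lower member can be named in electronic energy in 393 pairs: in free energy the same member is lower in 378, the other in none, and the call is too close in 15; that count includes this pair.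

For one more pair from the class, the difference in electronic energy serves as the estimate in free energy, to within 0.7 kcal/mol eight times out of ten; the lower member stays the lower in 378 of 393 pairs that can be ranked; one reaction energy alone shifts by 18.1 kcal/mol in the median, at least double the 0.3 kcal/mol of a difference; the 0.7 kcal/mol reflects how the differences scatter, not how accurate the harmonic treatment is.

In this pair the difference changes by 0.1 kcal/mol, within the rule's 0.7 kcal/mol; the fluoro member stays the lower member, in electronic energy and in free energy.

How often such an estimate holds was counted on some computed cases of the class; for further cases it may hold less often.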